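`COC[CH2:5][S:1][S@:4](C(C)(C)C)=[O:9]`

One bond has to be made, H5-O9, and two have to be broken, H5-C5 and S1-S4, in this drawing: `COC[CH2:5][S:1][S@:4](C(C)(C)C)=[O:9]>>COC[CH:5]=[S:1].CC(C)(C)[S:4][OH:9]`. As drawn, from left to right, this step is a syn elimination of a thiosulfinate over five centres, giving a thiocarbonyl compound and a sulfenic acid. The left side is one molecule, the thiosulfinate `COC[CH2:5][S:1][S@@:4](=[O:9])C(C)(C)C`, in which S1 and S4 are bonded to each other. S1 carries the methoxyethyl group through C5, a methylene carbon with H5 as one of its two hydrogens. S4 carries a tert-butyl group and O9, drawn with a double bond to sulfur, and S4 is a stereocentre as drawn. The right side has two molecules. The thiocarbonyl compound `COC[CH:5]=[S:1]` holds C5 and S1: C5-S1 rises to a double bond, and C5 bears one hydrogen and a methoxymethyl group. The sulfenic acid `CC(C)(C)[S:4][OH:9]` holds S4, O9 and H5: S4-O9 drops to a single bond, and S4 has two neighbours, the tert-butyl carbon and O9. H5 passes from C5 to O9 within the ring of five atoms at the transition state, made up of C5, S1, S4, O9 and H5. Both levels are run on one set of geometries, from B3LYP-D3(BJ)/def2-SVP; all energies are electronic energies in the gas phase; reaction energies are differences between the separate, relaxed molecules of the two sides. This step's reaction energy is 12.5 kcal/mol at B3LYP/def2-SVP and 21.1 kcal/mol at B3LYP-D3(BJ)/def2-SVP; that is a shift of +8.6 kcal/mol. Over 96 counted steps of this class, the same change of level shifts the reaction energy by +7.7 kcal/mol in the median, by +6.2 kcal/mol to +8.9 kcal/mol in eight of ten; among those counted, this step lies inside that span. With a further step of this class in hand, the class's rule gives that step's reaction energy at B3LYP-D3(BJ)/def2-SVP as the one at B3LYP/def2-SVP plus 7.7 kcal/mol; 1.5 kcal/mol is the margin, as far as that span reaches from the median; that margin is on the change of level alone. For this step the rule yields 12.5 kcal/mol plus 7.7 kcal/mol, that is 20.2 kcal/mol, against 21.1 kcal/mol at B3LYP-D3(BJ)/def2-SVP; the two values lie 0.9 kcal/mol apart, inside the margin; the rule aside, 8.6 kcal/mol separates the value at B3LYP/def2-SVP from the value at B3LYP-D3(BJ)/def2-SVP.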